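`C[CH:5]=[O:8].C#[C:3][N:6](C)C`

Student: If I see only the aldehyde and the aminoalkyne drawn side by side, how high is the barrier for swapping the amino group and the oxygen, and what does the transition state look like?

Tutor: Let me start with what a forecaster who saw nothing but the structures thought on first sight. The forecaster pictured a four-centre exchange. It reasoned that the lone pair on N6 would act as the nucleophile toward C5. The forecaster argued that donation from N6 into the triple bond should leave C3 partly positive, so that O8 would attach there. It expected the attack of nitrogen on C5 to run in front, and it thought that the oxygen would then close on C3 as the old bond to nitrogen lengthens. The forecaster judged that cleaving a carbon-nitrogen bond inside so small a cycle should be costly, and that is how it reasoned toward its barrier. For the geometry, it expected C3-O8 to be still long at the saddle point. It thought that N6-C3 would be stretched only moderately, since conjugation should still keep it. With the three bonds at different stages, the forecaster concluded that the transition state would lie midway between the two ends.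

Now the structures themselves, with names for them: partner A is `C[CH:5]=[O:8]`, which bears C5 and O8, and partner B is `C#[C:3][N:6](C)C`, which bears C3 and N6. As drawn, N6-C5 forms, C3-O8 forms and N6-C3 breaks, while the triple bond and the methyl groups stay where they are. The reacting atoms N6, C5, O8 and C3 form a ring of four atoms at the transition state.

Take the geometry bond by bond. For the new bond to nitrogen, the optimised saddle point has N6-C5 at 1.63 Å at the transition state. The contact between oxygen and the alkyne carbon appears as C3-O8 at 1.86 Å. On that distance, the forecast of 1.95 Å for C3-O8 came out 0.09 Å too long, which counts as a hit. The bond that has to go starts from N6-C3 at 1.34 Å at the reactant end of the path, and the calculation then finds N6-C3 at 1.47 Å at the transition state. The forecast of 1.75 Å for N6-C3 came out 0.28 Å too long.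

Next you will want to know how far each bond has come, and for that we need a convention: by bond order is meant the Wiberg bond order in the IAO basis, by charge the IAO charge, at B3LYP-D3(BJ)/def2-SVP. By that measure N6-C5 has made 64% of its change in bond order at the transition state, and C3-O8 has made 33% of its change in bond order. For the third bond, N6-C3 has made 24% of its change in bond order. Averaged, the three forming and breaking bonds have made 40% of their change in bond order on average. As for where the saddle point lies between the two ends, the blind forecast that the transition state would be central holds: the transition state is central.

That leaves the height of the climb, which was the start of your question. A word on the energies beforehand: unless something else is named, an energy here is an electronic energy at ωB97M-V/def2-TZVP on geometries from B3LYP-D3(BJ)/def2-SVP in the gas phase, and a barrier is counted from the complex of the two partners. The exchange through the four-membered arrangement comes out with a barrier of 46.6 kcal/mol in electronic energy above the complex of the two partners at ωB97M-V/def2-TZVP//B3LYP-D3(BJ)/def2-SVP in the gas phase. Set against this number, the blind forecast of 32.0 kcal/mol for the barrier in electronic energy above the complex of the two partners at ωB97M-V/def2-TZVP//B3LYP-D3(BJ)/def2-SVP in the gas phase came out 14.6 kcal/mol too low.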